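In `C[N:1](O)[C:7](=[O:5])[C:3]#N>>[O+:5]#[C-:7].C[N:1](O)[C:3]#N`, N1-C3 forms. C7-C3 breaks. N1-C7 breaks as well. The class of this step gathers steps that start from one molecule, drawn from a public data set and recomputed at one level, in each of which, as here, a carbon-nitrogen bond forms, a carbon-carbon bond breaks, a carbon-nitrogen bond breaks and a carbon-oxygen double bond becomes a triple bond. Membership goes by the changing bonds and by which of them share an atom, not by what else the molecule bears; the largest member has 10 non-hydrogen atoms. The reactant `C[N:1](O)[C:7](=[O:5])[C:3]#N` is an amide whose nitrogen, N1, carries a methyl group and a hydroxyl group besides the carbonyl carbon C7. C7 has three neighbours: N1, O5 through a double bond, and C3. C3 is the carbon of a cyano group, triple-bonded to an unlabelled nitrogen and attached to the rest of the molecule through C7 alone. N1 and C3 share no bond in the reactant; they stand one atom apart, with C7 between them. O5 is bonded to C7 and to no other atom, and the reactant carries no formal charges. At the saddle point, N1, C3 and C7 form the ring of the reacting atoms, and O5 is the labelled atom outside it. The step starts from a single molecule and ends in two. One is carbon monoxide, `[C-:7]#[O+:5]`, in which C7 bears O5 alone through a triple bond, drawn with a formal negative charge on C7 and a formal positive charge on O5. The other is the cyanamide `C[N:1](O)[C:3]#N`, in which the cyano carbon C3 stands directly on N1. The two barriers told here count from the minimum at the reactant end of the path; in this class one molecule passes through the saddle point; all at B3LYP-D3(BJ)/def2-SVP, geometries and harmonic frequencies too, as an ideal gas at 298.15 K and 1 atm. From electronic to Gibbs free energy a barrier adds three changes: zero-point energy, thermal enthalpy, and entropy times minus the temperature. This step's barrier is 79.2 kcal/mol in electronic energy and 76.2 kcal/mol in free energy: a correction of -3.0 kcal/mol. Taken alone the entropy term amounts to -0.3 kcal/mol; with one molecule, translation is kept and rotation nearly so, and what changes is vibration. Counted over 61 of the class's steps, the correction has a median of -2.4 kcal/mol; the middle four fifths reach from -3.4 kcal/mol to -1.4 kcal/mol; the step told here lies inside that range. With only the electronic barrier of a further step in hand: take off 2.4 kcal/mol, keep 1.0 kcal/mol as margin; at least four of five counted steps lay inside. Tried on this step: 79.2 kcal/mol with 2.4 kcal/mol taken off comes to 76.8 kcal/mol; the calculation gives 76.2 kcal/mol: 0.6 kcal/mol off, inside the margin.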